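Notes to self, reaction as drawn: `CCC[C:5](=[O:3])/[CH:4]=[C:7](/C)[O:8][CH:1]=O>>CCC/[C:5]([O:3][CH:1]=O)=[CH:4]/[C:7](C)=[O:8]`. C1 is a formyl carbon: it bears one hydrogen and a doubly bonded oxygen, and its third bond goes to O8. O8 sits on C7, which also carries a methyl group and a double bond to C4. C4 bears one hydrogen and links C7 to C5. C5 is a ketone carbon, doubly bonded to O3 and carrying a propyl group. The reactant is an enol formate: one end of the chain is the enol ester oxygen O8, the other end the ketone oxygen O3, and C7, C4 and C5 connect the two oxygens. At the formyl carbon, O3-C1 forms and O8-C1 breaks, handing C1 from one oxygen to the other. Along the chain, C5-C4 and C7-O8 each rise to a double bond, while O3-C5 and C4-C7 each drop to a single bond. The product is an enol formate too, now with the formyl group on O3 and a new ketone carbon at C7.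

The numbers of 38 reactions of our own computing, each, as drawn, a 1,5-shift of an acyl group between the two oxygens of an enol ester of a 1,3-dicarbonyl compound, stand together on a card (a summary in numbers, counted over reactions of one class) of this reaction's class; without exception they start from an enol formate, acetate or other ester formed at the acetyl group of a 1,3-diketone, or an enol acetate formed at the formyl group of a 3-oxoaldehyde; in all they have 9 to 13 non-hydrogen atoms. All energies here are electronic, at ωB97M-V/def2-TZVP//B3LYP-D3(BJ)/def2-SVP in the gas phase, and a barrier is measured from the minimum at the reactant end of the path. Eight of ten barriers of the card lie between 11.6 kcal/mol and 15.7 kcal/mol; the median is 14.3 kcal/mol. For a member left out, the estimate by the others' median lies 1.5 kcal/mol from its calculated barrier on the mean; it comes within two kcal/mol for 71% of the members. For this reaction the estimate, the median of the other members, is 14.4 kcal/mol. Computed, this reaction's barrier comes to 11.7 kcal/mol. That lies at the lower edge of the span of the card's middle eight tenths, within 0.1 kcal/mol of that end. The estimate stands 2.7 kcal/mol too high, which is larger than the 1.5 kcal/mol that the card errs by on the mean. At the saddle point, O3-C1: between 1.67 Å and 1.77 Å in eight of ten of the card's reactions, 1.74 Å by the card's estimate, 1.66 Å in the calculation; O8-C1: between 1.67 Å and 1.78 Å in eight of ten of the card's reactions, 1.74 Å by the card's estimate, 1.67 Å in the calculation.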